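I start with the drawing: `C[C:6]1(C)[C:9](C2CCC2)=[CH:2][CH2:8][S:1]1(=O)=O>>C[C:6](C)=[C:9](C1CCC1)[CH:2]=[CH2:8].O=[S:1]=O`. The left side is a ring of five atoms with one sulfur in it. S1 carries two oxygens. Its two carbon neighbours differ. C6 bears two methyl groups, and C8 is a plain methylene. Next to C6 stands C9, which bears the cyclobutyl group and is double-bonded to C2. C2 carries one hydrogen and links on to C8.

Now the bonds. C6-S1 breaks. C8-S1 breaks. S1 leaves with its two oxygens as sulfur dioxide. In the carbon chain that stays, C6-C9 rises to a double bond, C2-C8 rises to a double bond, and C9-C2 drops to a single bond. The four carbons C6, C9, C2 and C8 make up the open chain of the product, with the methyl groups at one end and the methylene at the other.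

As drawn, from left to right, this step is a cheletropic loss of sulfur dioxide from a 3-sulfolene to a diene.

That settles what changes. It leaves the height open. How high is the saddle point? From where do I count it? What becomes of the number when the level changes on the same geometries?

I fix the convention now: unless something else is named, barriers are counted from the reactant at its lowest located minimum and given in electronic energy, in the gas phase, at ωB97M-V/def2-TZVP//B3LYP-D3(BJ)/def2-SVP. The saddle point of this step has a barrier of 39.0 kcal/mol in electronic energy above the reactant at its lowest located minimum at ωB97M-V/def2-TZVP//B3LYP-D3(BJ)/def2-SVP in the gas phase.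

One molecule goes in, so partners play no part. The minimum at the reactant end of the path is a starting point of its own. That start gives a barrier of 37.8 kcal/mol in electronic energy above the minimum at the reactant end of the path at ωB97M-V/def2-TZVP//B3LYP-D3(BJ)/def2-SVP in the gas phase.

Now I keep the geometries and change the level. On the geometries optimised at B3LYP-D3(BJ)/def2-SVP, the saddle point's and those of the minima on both sides, the barrier in electronic energy above the reactant at its lowest located minimum in the gas phase comes to 23.4 kcal/mol at B3LYP-D3(BJ)/def2-SVP, 26.4 kcal/mol at B3LYP-D3(BJ)/6-31G(d), 33.2 kcal/mol at M06-2X/6-311+G(d,p), 35.1 kcal/mol at M06-2X/6-31G(d) and 39.0 kcal/mol at ωB97M-V/def2-TZVP.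

I measure each shift against the level that produced the geometries. Set against B3LYP-D3(BJ)/def2-SVP, B3LYP-D3(BJ)/6-31G(d)//B3LYP-D3(BJ)/def2-SVP raises the barrier, counted from the reactant at its lowest located minimum, by 3.0 kcal/mol; both barriers are in electronic energy in the gas phase. Next shift. Set against B3LYP-D3(BJ)/def2-SVP, M06-2X/6-311+G(d,p)//B3LYP-D3(BJ)/def2-SVP raises the barrier, counted from the reactant at its lowest located minimum, by 9.8 kcal/mol; both barriers are in electronic energy in the gas phase. One more. Set against B3LYP-D3(BJ)/def2-SVP, M06-2X/6-31G(d)//B3LYP-D3(BJ)/def2-SVP raises the barrier, counted from the reactant at its lowest located minimum, by 11.7 kcal/mol; both barriers are in electronic energy in the gas phase.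

That leaves where the step leads. The step comes with a reaction energy of 15.4 kcal/mol in electronic energy between the minima at the two ends of the path at ωB97M-V/def2-TZVP//B3LYP-D3(BJ)/def2-SVP in the gas phase. I also note a reaction energy of 1.5 kcal/mol in electronic energy between the minima at the two ends of the path at B3LYP-D3(BJ)/def2-SVP in the gas phase.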